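Question: how high is the barrier of the step below, and which number does that word stand for when one saddle point can be quoted in several kinds of energy and at several levels?

The step is drawn as `FC(F)(F)c1ccc[c:3](=[O:4])[nH:2]1.[OH2:1]>>FC(F)(F)c1ccc[c:3]([OH:4])[n:2]1.[OH2:1]`. The organic partner on the left is a six-membered ring that carries a trifluoromethyl group. N2 bears H2 and is bonded to C3 and to the ring carbon that carries the trifluoromethyl group. C3 bears O4 as a carbonyl oxygen. The other molecule is water, with O1 bonded to H1. On the right, O4 bears the former H1, and O1 is bonded to the former H2.

As drawn, from left to right, this step is a tautomerisation by a 1,3-proton shift over one relay molecule.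

The drawing therefore demands two broken bonds, H2-N2 and O1-H1, and two new ones, H2-O1 and O4-H1, while C3-O4 drops to a single bond. How high is the saddle point between the two ends? And how does that height change from one kind of energy to the next?

The level is ωB97M-V/def2-TZVP//B3LYP-D3(BJ)/ma-def2-SVP (with p functions on hydrogen) in a conductor-like polarizable continuum model of water and the energies are given in electronic energy, unless something else is named; a barrier is counted from the separated molecules; the geometries were optimised in that medium too. For the bare electronic energy, the calculation finds a barrier of 8.4 kcal/mol at ωB97M-V/def2-TZVP//B3LYP-D3(BJ)/ma-def2-SVP (with p functions on hydrogen) in a conductor-like polarizable continuum model of water, in electronic energy, above the separated molecules.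

The next term is the zero-point energy, and with it the step has a barrier of 6.5 kcal/mol at ωB97M-V/def2-TZVP//B3LYP-D3(BJ)/ma-def2-SVP (with p functions on hydrogen) in a conductor-like polarizable continuum model of water, in electronic energy with zero-point energy, above the separated molecules. Enthalpy is the following kind, and here the step shows a barrier of 5.1 kcal/mol at ωB97M-V/def2-TZVP//B3LYP-D3(BJ)/ma-def2-SVP (with p functions on hydrogen) in a conductor-like polarizable continuum model of water, in enthalpy, above the separated molecules.

The free energy of activation is the free-energy difference between the saddle point and the starting state, the quantity that enters a rate constant.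

For this step the computed value is a barrier of 16.5 kcal/mol at ωB97M-V/def2-TZVP//B3LYP-D3(BJ)/ma-def2-SVP (with p functions on hydrogen) in a conductor-like polarizable continuum model of water, in free energy (harmonic, 1 atm), above the separated molecules. The low modes are the next choice, and their treatment gives a barrier of 16.6 kcal/mol at ωB97M-V/def2-TZVP//B3LYP-D3(BJ)/ma-def2-SVP (with p functions on hydrogen) in a conductor-like polarizable continuum model of water, in free energy (low modes after Grimme, 1 atm), above the separated molecules. What happens when the standard state changes? The harmonic treatment then gives a barrier of 14.6 kcal/mol at ωB97M-V/def2-TZVP//B3LYP-D3(BJ)/ma-def2-SVP (with p functions on hydrogen) in a conductor-like polarizable continuum model of water, in free energy (harmonic, 1 M), above the separated molecules. The treatment of the low modes gives a barrier of 14.7 kcal/mol at ωB97M-V/def2-TZVP//B3LYP-D3(BJ)/ma-def2-SVP (with p functions on hydrogen) in a conductor-like polarizable continuum model of water, in free energy (low modes after Grimme, 1 M), above the separated molecules.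

Now the geometries stay and the method changes. With the saddle point and the minima on both sides kept as optimised at B3LYP-D3(BJ)/ma-def2-SVP (with p functions on hydrogen), the barrier in electronic energy above the separated molecules in a conductor-like polarizable continuum model of water comes to 7.2 kcal/mol at B3LYP-D3(BJ)/ma-def2-SVP (with p functions on hydrogen), 6.9 kcal/mol at M06-2X/def2-TZVP, 5.6 kcal/mol at PBE0-D3(BJ)/def2-TZVP, 10.5 kcal/mol at ωB97X-D/def2-TZVP and 8.4 kcal/mol at ωB97M-V/def2-TZVP.

Where does the step lead? The path has a 0.7 kcal/mol reaction energy at B3LYP-D3(BJ)/ma-def2-SVP (with p functions on hydrogen) in a conductor-like polarizable continuum model of water, in electronic energy, between the minima at the two ends of the path. The step has a -0.9 kcal/mol reaction energy at ωB97M-V/def2-TZVP//B3LYP-D3(BJ)/ma-def2-SVP (with p functions on hydrogen) in a conductor-like polarizable continuum model of water, in electronic energy, between the minima at the two ends of the path.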